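`[CH3:3][OH:7].C/[N:6]=[CH:2]/c1cccnc1`

Which of the bonds H3-C2, H7-N6, H3-C3 and O7-H7 have to be made, and which have to be broken? Read that off the reaction as drawn: `[CH3:3][OH:7].C/[N:6]=[CH:2]/c1cccnc1>>[CH2:3]=[O:7].C[NH:6][CH2:2]c1cccnc1`. The step drawn here, read from left to right, is an uncatalysed transfer of two hydrogens from an alcohol to an imine.

You have two molecules on the left. The alcohol is methanol, `[CH3:3][OH:7]`: C3 carries O7 and three hydrogens, one of them H3, and O7 carries H7. The imine is `C/[N:6]=[CH:2]/c1cccnc1`. Its C2 is joined to N6 by a double bond; C2 also carries one hydrogen and a pyridine ring, and N6 carries a methyl group. What does that ring look like? It has six members, five carbons and one nitrogen, and one ring carbon stands between the ring nitrogen and the carbon that bears C2.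

Now take the alcohol. What does it give up? H3 comes off C3, and H3-C3 breaks; H7 comes off O7, and O7-H7 breaks. Where do those two hydrogens go? H3 goes to C2, where H3-C2 forms. H7 goes to N6, where H7-N6 forms. And the two bonds between heavy atoms? C3-O7 rises to a double bond, and C2-N6 drops to a single bond. No bond of the pyridine ring or of the methyl group changes, and the two other hydrogens on C3 stay where they are, as does the hydrogen on C2.

The right side has formaldehyde, `[CH2:3]=[O:7]`, where C3 bears two hydrogens and O7 bears none, and the secondary amine `C[NH:6][CH2:2]c1cccnc1`, where C2 bears two hydrogens beside the pyridine ring and N6 bears the former H7 beside the methyl group.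

Counted from the separated molecules; in this class two molecules meet at the saddle point; all at B3LYP-D3(BJ)/def2-SVP in the gas phase, the geometries and harmonic frequencies too. Added here is the change in zero-point energy, the energy that a molecule's vibrations keep even at absolute zero. The barrier goes from 21.2 kcal/mol in electronic energy to 19.9 kcal/mol with zero-point energy: by -1.3 kcal/mol. 76 reactions of the class are counted: their median correction is -1.3 kcal/mol, and four of five run from -2.0 kcal/mol to -0.7 kcal/mol. What to try on a further reaction of the class: take off 1.3 kcal/mol, allow a margin of 0.7 kcal/mol; at least four cases in five stayed inside that. Here: 19.9 kcal/mol with the median correction, 19.9 kcal/mol by the calculation: 0.0 kcal/mol apart, inside the margin.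

How often such an estimate holds was counted on some computed cases of the class; for further cases it may hold less often.

This step's electronic barrier is better taken from ωB97M-V/def2-TZVP, which on the same geometries gives 31.6 kcal/mol.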